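`COc1ccc([N+:1](=[CH2:4])[CH-:5]/[CH:8]=[CH:7]\[CH3:6])cc1>>COc1ccc([N:1]([CH3:4])/[CH:5]=[CH:8]\[CH:7]=[CH2:6])cc1`

`c1cncc([N+:1](=[CH2:4])[CH-:5]/[CH:8]=[CH:7]\[CH3:6])c1>>c1cncc([N:1]([CH3:4])/[CH:5]=[CH:8]\[CH:7]=[CH2:6])c1`

Taken from left to right as drawn, each of the two reactions is a [1,6] shift of hydrogen from a methyl group, cis to the dipole on the far carbon of the vinyl group, to the methylene end of a vinyl azomethine ylide, giving an N-methyl-1-aminodiene.

Both members work on the same set of reacting atoms: N1, C4, C5, C8, C7, C6 and the hydrogen H6. On the left-hand side, N1 is drawn with a plus charge and a double bond to the methylene carbon C4. N1 is also joined to C5, which is drawn with a minus charge. From C5 the chain passes through C8 and C7 to the methyl carbon C6, which holds H6, and C7-C8 is the drawn double bond. On the right-hand side both charges are gone: N1 is a neutral amine nitrogen, C4 is now a methyl group, and C5 to C6 is a diene. H6-C4 forms and H6-C6 breaks. N1-C4 drops to a single bond, and so does C7-C8. C8-C5 rises to a double bond, and so does C6-C7.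

The one change is the ring on N1. The 4-methoxyphenyl member has a benzene ring with a methoxy group at the position opposite N1. The 3-pyridyl member has a pyridine ring whose nitrogen stands one carbon away from the ring carbon bonded to N1. On both sides of each reaction, this ring sits directly on N1, which puts it next to C4 and C5, with C5, C8 and C7 between N1 and C6.

A reaction energy is, for both members, the difference between the reactant and the product, each at its lowest located minimum, left-hand side subtracted from right-hand side; in the solvent model no structure is relaxed again: reactants and products stand as optimised in the gas phase; lower means more negative or less positive, and a lower member is named only where the two differ by more than 1.0 kcal/mol; neither the kind of energy nor the level changes: each number is an electronic reaction energy at B3LYP-D3(BJ)/def2-SVP.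

Taken in the gas phase, the reaction energy is -23.2 kcal/mol in the 4-methoxyphenyl member's case and -26.1 kcal/mol in the 3-pyridyl member's, so that the 3-pyridyl member lies 2.9 kcal/mol lower.

For the reaction energy in a conductor-like polarizable continuum model of acetonitrile the calculation returns -23.6 kcal/mol for the 4-methoxyphenyl member and -26.7 kcal/mol for the 3-pyridyl member: a difference of 3.1 kcal/mol, and the 3-pyridyl member lies lower.

The 3-pyridyl member's reaction energy less the 4-methoxyphenyl member's equals the energy of an exchange on paper, in which the 3-pyridyl member's reaction runs forwards and the 4-methoxyphenyl member's backwards.

The shifts from the gas phase to the conductor-like model of acetonitrile are -0.4 kcal/mol (the 4-methoxyphenyl member) and -0.6 kcal/mol (the 3-pyridyl member); that takes the difference from -2.9 kcal/mol to -3.1 kcal/mol: a change of 0.2 kcal/mol.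

For 58 counted pairs from 63 reactions of the class, a reaction energy shifts by 0.8 kcal/mol in the median, a difference by 1.3 kcal/mol (sizes only); eight in ten differences change by 2.0 kcal/mol at most; a lower member is named in the gas phase in 51 pairs; in the conductor-like model of acetonitrile that member stays lower in 51, gives way in none, and the call is too close in none; this pair is one of the pairs counted for the class.

On a further pair from this class, the difference in the gas phase serves as the estimate in the conductor-like model of acetonitrile, to within 2.0 kcal/mol eight times out of ten; the lower member stays the lower in 51 of 51 pairs that can be ranked; here the difference is no steadier than a single reaction energy, whose median shift is 0.8 kcal/mol against 1.3 kcal/mol; the 2.0 kcal/mol reflects how the differences scatter, not how accurate the continuum model is.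

Carried over unchanged, this pair's difference would be off by 0.2 kcal/mol, within the 2.0 kcal/mol allowed; and the 3-pyridyl member keeps the lower reaction energy from the gas phase to the conductor-like model of acetonitrile.

How often such an estimate holds was counted on some computed cases of the class; for further cases it may hold less often.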